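Notes to self, for later. Reactant end of the path: two separate molecules, `[CH2-][N+]#CC` and `FC(F)(F)C1=CCCC1`, and none of the new bonds is there yet. The whole step as drawn, with labels: `C[C:8]#[N+:1][CH2-:6].FC(F)(F)[C:4]1=[CH:2]CCC1>>C[C:8]1=[N:1][CH2:6][C@H:2]2CCC[C@@:4]12C(F)(F)F`.

Reading the labels. In `[CH2-:6][N+:1]#[C:8]C` a methyl group stands on C8, C8 is triply bonded to N1, N1 carries the formal plus charge, and N1 is joined to C6, a methylene end with the formal minus charge. `FC(F)(F)[C:4]1=[CH:2]CCC1` is a five-membered carbon ring with a trifluoromethyl group on one alkene carbon. That carbon is C4; the other alkene carbon is C2, which carries one hydrogen.

Now compare the two sides of the arrow. C8-C4 forms and C6-C2 forms, and both of these run between the two molecules. C4-C2 drops to a single bond. The new ring runs C8, N1, C6, C2, C4, with N1 between C8 and C6 and attached to neither new bond. C8 keeps its methyl group and is drawn with a double bond to N1, while C4 is drawn with four carbon neighbours, the trifluoromethyl carbon among them. The product `CC1=NC[C@H]2CCC[C@@]12C(F)(F)F` is drawn with two five-membered rings sharing an edge.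

As drawn, from left to right, this step is a 1,3-dipolar cycloaddition of a nitrile ylide to an alkene.

What the drawing leaves open is the calculated path. For the numbers, what follows is electronic energy at B3LYP-D3(BJ)/def2-SVP in the gas phase, with each barrier counted from the complex of the two partners, wherever nothing else is named. Bond orders are Wiberg bond orders in the IAO basis.

With C8-C4 and C6-C2 as the two distances to watch, what does a point near the start of the stretch look like? The point at 3% of the stretch of the path in which the bonds change has an electronic energy at B3LYP-D3(BJ)/def2-SVP in the gas phase of 3.5 kcal/mol above the complex of the two partners, with 2.76 Å for C8-C4 (bond order 0.05), 2.97 Å for C6-C2 (0.06).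

Where does the transition state lie? The transition state is reached at 35% of the stretch of the path in which the bonds change.

How high is it? The climb comes out as a 6.0 kcal/mol barrier above the complex of the two partners, in electronic energy at B3LYP-D3(BJ)/def2-SVP in the gas phase, beside a 7.6 kcal/mol barrier above the complex of the two partners, in electronic energy at ωB97M-V/def2-TZVP//B3LYP-D3(BJ)/def2-SVP in the gas phase.

Early or late, then? Early or late is judged here by the bond orders: on average the two forming bonds have come 20% of their way at the transition state (early under 40%, late over 60%), which makes it early; the place on the way, in per cent of the stretch, is a second measure. The path has a single stage.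

Back at C8-C4 and C6-C2, the point at 51% of the stretch of the path in which the bonds change has an electronic energy at B3LYP-D3(BJ)/def2-SVP in the gas phase of 2.8 kcal/mol above the complex of the two partners, with 2.31 Å for C8-C4 (bond order 0.36), 2.28 Å for C6-C2 (0.44).

At 51% of that stretch the path is not yet at its end: the energy there lies 70.2 kcal/mol above the minimum at the product end of the path. The step has a reaction energy that comes to -67.4 kcal/mol between the minima at the two ends of the path, in electronic energy at B3LYP-D3(BJ)/def2-SVP in the gas phase. For steps of this kind the more reliable ωB97M-V/def2-TZVP puts the reaction energy about 8 kcal/mol lower than B3LYP-D3(BJ)/def2-SVP does, which would make it about -75 kcal/mol for this step.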